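Look first at what surrounds the reacting atoms in `C[N:7](C)/[C:4](N)=[N:6]\[CH2:2]C`. C4 is the central carbon, and it carries three nitrogens: an amino group, the dimethylamino nitrogen N7, and the imine nitrogen N6. N6 in turn carries an ethyl group through its methylene carbon C2. Now set the products beside it, `C[N:7](C)[CH2:2]C` and `N[C:4]#[N:6]`. Which bonds differ? C2-N7 forms, C2-N6 breaks and N7-C4 breaks. The reacting atoms C2, N6, C4 and N7 make a ring of four atoms at the transition state.

What would you expect with only the drawings in hand? The forecaster reasoned that both nitrogens would sit on the same side of C2. It reasoned that a saturated carbon should want them on opposite sides, so that the barrier should be very high. The forecaster thought that giving up the conjugation around C4 would add to the cost. The forecaster argued that N7 would need its lone pair for C2, so that the dimethylamino group should twist away from C4 and weaken N7-C4. An N7 keeping C4 while taking on C2 would be an ammonium centre, which the forecaster judged unfavourable. It therefore expected N7-C4 to be much stretched, with the C2-N7 contact expected to remain long. The forecaster concluded that N7-C4 should be further along than C2-N7 at the saddle point.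

The saddle point and the energies are the RGD1 data set's: electronic energies at B3LYP-D3/TZVP in the gas phase, each side as the set optimised it, each molecule on its own. The set assigned the saddle point to this reaction with a trained classifier and reports no path followed from it at a DFT level. Bond orders (Wiberg, IAO basis) and IAO charges are ours, at B3LYP-D3(BJ)/def2-SVP on the set's geometries.

How long are the three bonds in the ring? The optimised saddle point has C2-N7 at 2.12 Å and C2-N6 at 2.33 Å and N7-C4 at 1.50 Å at the transition state. On the new contact, the forecast of 2.30 Å for C2-N7 came out 0.18 Å too long. The forecast of 2.00 Å for N7-C4 came out 0.50 Å too long.

How far has each bond come? In bond-order terms, C2-N6 has made 63% of its change in bond order, and C2-N7 has made 41% of its change in bond order. You can put those two side by side: at the transition state, C2-N6 is further along than C2-N7. For the third bond, N7-C4 has made 17% of its change in bond order at the transition state. As to N7-C4 against C2-N7, the blind forecast that N7-C4 would be further along than C2-N7 at the transition state is one that the numbers lean against: they put C2-N7 ahead, though not by enough on every measure for a firm call. Where does that place the structure overall? The saddle point is central.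

How high is the climb? The calculation gives a barrier of 83.1 kcal/mol above the reactant. For that height, the blind forecast of 90.0 kcal/mol for the barrier came out 6.9 kcal/mol too high. Comparing the two sides, you find a 15.5 kcal/mol reaction energy. The way back has a reverse barrier of 67.6 kcal/mol above the separate products.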